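`Cc1ccc([C@@H:2]2[CH2:7][C:4](=O)[CH2:5]2)cc1`

Look at C7-C2 and C5-C4 in `Cc1ccc([C@@H:2]2[CH2:7][C:4](=O)[CH2:5]2)cc1>>Cc1ccc([CH:2]=[CH2:5])cc1.O=[C:4]=[CH2:7]`: these are the two bonds that have to break, and no bond has to be made between atoms that are still apart. The step drawn here, read from left to right, is a [2+2] cycloreversion of a cyclobutanone to a ketene and an alkene.

What are you looking at on the left? A four-membered ring of four carbons, in which C2 and C4 are each bonded to both C7 and C5. C4 is the carbonyl carbon: it bears an oxygen through a double bond and carries no hydrogen. Its two neighbours in the ring, C7 and C5, are both methylene groups. C2 is the ring atom bonded to both of those methylene groups, and it bears one hydrogen and a benzene ring. That benzene ring carries a methyl group para to C2.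

So what happens to the four-membered ring? C7-C2 breaks and C5-C4 breaks, and the ring comes apart into two molecules, each with two of its carbons. Which atoms stay paired? C7 stays with C4, and C2 stays with C5. C7-C4 rises to a double bond, which gives the ketene: C4 now has double bonds to both C7 and the oxygen, and C7 is a methylene end. C2-C5 rises to a double bond, which gives the alkene: C2 bears its hydrogen and the methyl-substituted benzene ring, and C5 is a methylene end.

On geometries from B3LYP-D3(BJ)/def2-SVP throughout: electronic energies in the gas phase, with barriers from the reactant at its lowest located minimum. This step's barrier reads 38.8 kcal/mol at B3LYP-D3(BJ)/def2-SVP and 47.7 kcal/mol at ωB97M-V/def2-TZVP, a move by +8.9 kcal/mol. Among the 43 steps of its class computed alike the median move is +5.6 kcal/mol; between +4.2 kcal/mol and +8.9 kcal/mol lie eight of ten: this step lies at the upper edge of that span. What to allow for on a next step of this class computed alike: 3.3 kcal/mol around the barrier at B3LYP-D3(BJ)/def2-SVP with the class's median added, as in eight of ten or more of these steps. On this step itself 38.8 kcal/mol with the median added gives 44.4 kcal/mol, 3.3 kcal/mol from the 47.7 kcal/mol at ωB97M-V/def2-TZVP: within that allowance; with nothing added the two barriers lie 8.9 kcal/mol apart; this step is one of the 43 steps counted.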